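Student: How do the atoms move when this nitrile oxide adds across the alkene, and how high is the hill?

Let us begin at the reactant end, where every bond is still as drawn. One partner is `FC(F)(F)[C:8]#[N+:9][O-:5]`. It is a chain of three reacting atoms: C8 carries the trifluoromethyl group and is triply bonded to N9, N9 bears a formal positive charge, and O5 at the end bears a formal negative charge. The other partner is `CC/[CH:1]=[CH:4]\C`, an alkene in which C1 carries an ethyl group and C4 carries a methyl group, both on the same side of the double bond.

Now look at the product, `CC[C@@H:1]1[C:8](C(F)(F)F)=[N:9][O:5][C@@H:4]1C`. It holds a ring of five atoms: C1, C8, N9, O5 and C4. Reading the two drawings against each other tells us what has to happen. C8-C1 forms, and O5-C4 forms. C8-N9 drops to a double bond, and C1-C4 drops to a single bond. The ethyl and methyl groups end up on neighbouring ring carbons, and the trifluoromethyl group stays on C8.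

That leaves several open questions. Does the path pass through any resting place between the partners and the ring? Where on the path does the transition state lie? How high is it? And where does each of the two new bonds stand as we walk along?

Two conventions are needed to follow the walk. For the bonds, bond orders are Wiberg bond orders in the IAO basis and charges are IAO charges. For the energies, what follows is electronic energy at B3LYP-D3(BJ)/def2-SVP in the gas phase wherever nothing else is named, with each barrier counted from the complex of the two partners.

On the matter of a resting place, the calculation finds that the path has a single stage.

Take a point near the start of the stretch and look at the two gaps that have to close, one at the carbon end of the three-atom chain and one at its oxygen end: at 3% of the stretch of the path in which the bonds change the electronic energy at B3LYP-D3(BJ)/def2-SVP in the gas phase is 8.5 kcal/mol above the complex of the two partners, with C8-C1 at 2.54 Å (bond order 0.07), O5-C4 at 2.72 Å (0.05).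

Next, the top of the hill. In the computed path the transition state comes at 28% of the stretch of the path in which the bonds change, and judged by how far the bond changes have come, the transition state is early. The reacting atoms form a ring of five atoms there. The height of this saddle point comes out as a barrier of 12.3 kcal/mol in electronic energy above the complex of the two partners at B3LYP-D3(BJ)/def2-SVP in the gas phase. On the same geometry, a second method gives a barrier of 15.0 kcal/mol in electronic energy above the complex of the two partners at ωB97M-V/def2-TZVP//B3LYP-D3(BJ)/def2-SVP in the gas phase.

Beyond the top, the thing to ask of each new bond is where it reaches the midpoint of its change. For the carbon-carbon bond, C8-C1 is half changed at 42% of the stretch of the path in which the bonds change. For the carbon-oxygen bond, O5-C4 is half changed at 55% of that stretch.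

Finally, go toward the product end and look once again at the same two distances, their bond orders, and the energy against the starting complex: at 74% of the stretch of the path in which the bonds change the electronic energy at B3LYP-D3(BJ)/def2-SVP in the gas phase is 14.6 kcal/mol below the complex of the two partners, with C8-C1 at 1.68 Å (bond order 0.88), O5-C4 at 1.99 Å (0.63).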